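I look at the groups. The imine `C/N=C/c1cccnc1` has a 3-pyridyl group on its carbon and a methyl group on its nitrogen. The alcohol `CCO` has a methyl group on the carbon that bears the oxygen. The whole reaction, with its labels, is `C[CH2:5][OH:6].C/[N:7]=[CH:1]/c1cccnc1>>C[CH:5]=[O:6].C[NH:7][CH2:1]c1cccnc1`. H5-C5 breaks and H5-C1 forms. O6-H6 breaks and H6-N7 forms. C1-N7 drops to a single bond and C5-O6 rises to a double bond.

The other imine is `C/[N:7]=[CH:1]/c1ccccc1Cl`. Its group on C1 is 2-chlorophenyl. That is the one change, and it sits directly on C1, an atom that gains a bond to the former H5. The chlorine stands on the ring carbon next to the one that bears C1.

The forecaster reasoned that the barrier would hang on how electrophilic C1 is. It also reasoned that conjugation between ring and imine would have to be given up at C1. Both rings should pull electron density away from C1. The 3-pyridyl ring was thought to do so mostly by induction, spread over several bonds. The chlorine was expected to pull on C1 more directly. The forecaster expected the ortho chlorine to twist the ring partly out of the imine plane in the reactant. Less conjugation would then be lost on the way to the transition state. The forecaster concluded that the 2-chlorophenyl member would have the lower barrier. It guessed a size for the gap as well.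

Unless the sentence names something else, read every energy as electronic energy at ωB97M-V/def2-TZVP on geometries from B3LYP-D3(BJ)/def2-SVP in the gas phase and every barrier as measured from the separated molecules. The blind forecast that the 2-chlorophenyl member would have the lower barrier holds: the barrier in electronic energy above the separated molecules at ωB97M-V/def2-TZVP//B3LYP-D3(BJ)/def2-SVP in the gas phase for the 2-chlorophenyl member, 27.8 kcal/mol, is lower than that for the 3-pyridyl member, 30.0 kcal/mol. On the size of the gap, the blind forecast of 1.5 kcal/mol for the gap by which the 2-chlorophenyl member would lie below the other, both barriers taken in electronic energy above the separated molecules at ωB97M-V/def2-TZVP//B3LYP-D3(BJ)/def2-SVP in the gas phase, came out 0.7 kcal/mol too small, which counts as a hit. Going from the 3-pyridyl member to the 2-chlorophenyl member, the barrier in electronic energy above the separated molecules at ωB97M-V/def2-TZVP//B3LYP-D3(BJ)/def2-SVP in the gas phase of the 2-chlorophenyl member lies 2.2 kcal/mol below that of the 3-pyridyl member.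

Now I go to the transition states. The bond orders are of Wiberg's kind, in the IAO basis, at B3LYP-D3(BJ)/def2-SVP. The transition state is central in both members.

The changed group sits on C1. The bond to ask about is H5-C1. At the transition state of the 3-pyridyl member, H5-C1 is less advanced than H6-N7, and at the transition state of the 2-chlorophenyl member, H5-C1 is less advanced than H6-N7. What about the carbon that gives H5 away? H5-C5 and H5-C1 are about equally far along at the transition state of the 3-pyridyl member, and H5-C5 and H5-C1 are about equally far along at the transition state of the 2-chlorophenyl member. I turn to H6. At the transition state of the 3-pyridyl member, O6-H6 and H6-N7 are about equally far along, and O6-H6 and H6-N7 are about equally far along at the transition state of the 2-chlorophenyl member.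

I set the two members side by side. The two members are about the same in the mean share of their change in bond order that the four forming and breaking bonds have made, the share of its change in bond order that H5-C1 has made, the share of its change in bond order that H6-N7 has made, the share of its change in bond order that H5-C5 has made, the share of its change in bond order that O6-H6 has made and the synchronicity, all at the transition state.

Where does the step end? The reaction energy in electronic energy between the separate, relaxed molecules of the two sides at ωB97M-V/def2-TZVP//B3LYP-D3(BJ)/def2-SVP in the gas phase for the 3-pyridyl member, -2.5 kcal/mol, is higher than that for the 2-chlorophenyl member, -3.9 kcal/mol.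

My last look goes to the barriers from the method that made the geometries. The barrier in electronic energy above the separated molecules at B3LYP-D3(BJ)/def2-SVP in the gas phase for the 3-pyridyl member, 19.9 kcal/mol, is higher than that for the 2-chlorophenyl member, 17.5 kcal/mol.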